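Which groups sit at the reacting atoms? The reaction as drawn is `COC(=O)[N-:5][N+:8](C)=[CH2:3].CC[C:4]#[C:9]C>>CC[C:4]1=[C:9](C)[N:5](C(=O)OC)[N:8](C)[CH2:3]1`.

As drawn, from left to right, this step is a 1,3-dipolar cycloaddition of an azomethine imine to an alkyne.

What does the azomethine imine bring? In `COC(=O)[N-:5][N+:8](C)=[CH2:3]` three atoms form a chain: C3, N8 and N5. C3 is a methylene end, with two hydrogens and a double bond to N8. N8 carries the formal positive charge and a methyl group. N5 carries the formal negative charge and a methoxycarbonyl group, attached through its carbonyl carbon.

What does the alkyne bring? In `CC[C:4]#[C:9]C` a triple bond joins C4 and C9, and neither carbon bears a hydrogen. C4 carries an ethyl group and C9 a methyl group. The two ends of the triple bond are therefore different, and the drawn reaction pairs each of them with one particular end of the chain.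

Which atoms meet, and which bonds change? The methylene end C3 meets the ethyl-bearing C4, and the negatively charged N5 meets the methyl-bearing C9. Two bonds form: C3-C4 and N5-C9. C3-N8 drops to a single bond, and C4-C9 drops to a double bond. The bond between the two nitrogens stays in place.

What is new in the product? `CC[C:4]1=[C:9](C)[N:5](C(=O)OC)[N:8](C)[CH2:3]1` is a five-membered ring with two adjacent nitrogens and no formal charges. C4 now bears C3 beside its ethyl group, and C9 bears N5 beside its methyl group.

Both barriers are electronic energies in the gas phase, counted from the separated molecules, on geometries from B3LYP-D3(BJ)/def2-SVP. Between B3LYP-D3(BJ)/def2-SVP and ωB97M-V/def2-TZVP this step's barrier moves by +5.2 kcal/mol: from 3.2 kcal/mol to 8.4 kcal/mol. Over 53 steps of the class, computed alike, that change has a median of +4.9 kcal/mol; its middle eight tenths run from +4.2 kcal/mol to +6.0 kcal/mol: this step lies inside that span. The barrier at B3LYP-D3(BJ)/def2-SVP with the class's median added came within 1.1 kcal/mol of the barrier at ωB97M-V/def2-TZVP in eight of ten or more of these steps: allow for as much on a next step of the class. For this step too the sum came within the allowance: 8.1 kcal/mol, 0.3 kcal/mol from its barrier at ωB97M-V/def2-TZVP.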